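`N1(C(=O)C=CC[C@H]1/C=C/c1ccccc1)C([CH:2]=[CH2:3])=O.C[CH:5]C`

Let us look at two bonds on the board, C3-C5 and C3-C2, in this reaction: `N1(C(=O)C=CC[C@H]1/C=C/c1ccccc1)C([CH:2]=[CH2:3])=O.C[CH:5]C>>C1(=O)C=CC[C@H](N1C([CH:2][CH2:3][CH:5](C)C)=O)/C=C/c1ccccc1`. C3-C5 forms, and C3-C2 falls to a single bond. The step is an addition of a carbon radical to the methylene end of an alkene that bears a carbonyl group. What sits around the reacting atoms? C5 is the radical carbon of the isopropyl radical, and it carries two methyl groups and one hydrogen. C3 is a methylene carbon. C2 carries one hydrogen and the carbonyl group, whose carbon is bonded to the ring nitrogen. That nitrogen belongs to a six-membered ring with a second carbonyl group, a ring alkene and, on the carbon next to the nitrogen, a styryl group. In the product as drawn, the radical centre is C2, beside that carbonyl group.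

We begin with the alkene of the substrate, where we have C3-C2 of length 1.32 Å at the path's reactant end. How far apart are C3 and C5 in the transition state, and how much has the alkene bond stretched there? The computed structure shows C3-C5 measuring 2.35 Å at the saddle and C3-C2 measuring 1.35 Å in the transition state. And on the product side? Here we find a C3-C5 distance of 1.55 Å at the end of the path and C3-C2 measuring 1.48 Å at the product end.

Now we need energies, and a word on their footing: the scale is gas-phase free energy (low modes after Grimme, 1 atm and 298 K), from the two partners' complex. Structures and energies are those of the neural network potential OrbMol v2. How high is the climb? The calculation puts it at a barrier of 7.5 kcal/mol. And what is the balance of the whole step? For that we have a -22.9 kcal/mol reaction energy between the two end minima. The start is one located arrangement of the partners, in one conformer, which need not be the lowest. The potential imitates ωB97M-V in def2-TZVPD.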